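One step to think through: `COC(OC)[N+:6](=[CH2:2])[B-:1](F)(F)[CH2:3]/[CH:7]=[CH:5]/C>>COC(OC)[N:6]([CH2:2][C@@H:5](C)[CH:7]=[CH2:3])[B:1](F)F`.

C5-C2 has to form. C3-B1 has to break. I walk along the allyl chain. C7-C3 rises to a double bond, and C5-C7 drops to a single bond. C5 carries the methyl group. On the nitrogen side, N6-C2 drops to a single bond. N6 holds a positive formal charge on the left and B1 a negative one. On the right, neither has a formal charge. The step drawn here, read from left to right, is a transfer of the allyl group from boron to the imine carbon within the adduct of an allylborane with an imine, over a ring of six, giving an aminoborane. At the saddle point the reacting atoms form a ring of six atoms, a chair.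

Now the levels. The saddle point and the minima on both sides were optimised at B3LYP-D3(BJ)/def2-SVP in gas phase. Every other level here is a single point on those geometries. What happens to the barrier when I keep the geometries and change the level? Which way does each shift go, and by how much? How high is the barrier at each level? I take B3LYP-D3(BJ)/def2-TZVP and then B3LYP/6-31G(d).

Here the level is B3LYP-D3(BJ)/def2-SVP in the gas phase, energies are told in electronic energy and a barrier is measured from the reactant at its lowest located minimum, save where something else is named.

I start with the shifts. In electronic energy in the gas phase, the change from B3LYP-D3(BJ)/def2-SVP to B3LYP-D3(BJ)/def2-TZVP//B3LYP-D3(BJ)/def2-SVP raises the barrier, counted from the reactant at its lowest located minimum, by 1.3 kcal/mol. Now the second single point. In electronic energy in the gas phase, the change from B3LYP-D3(BJ)/def2-SVP to B3LYP/6-31G(d)//B3LYP-D3(BJ)/def2-SVP raises the barrier, counted from the reactant at its lowest located minimum, by 1.3 kcal/mol.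

Next come the barriers themselves, in the same order. The optimisation level puts the step at a barrier of 2.2 kcal/mol above the reactant at its lowest located minimum, in electronic energy at B3LYP-D3(BJ)/def2-SVP in the gas phase. The first single point comes out at a barrier of 3.5 kcal/mol above the reactant at its lowest located minimum, in electronic energy at B3LYP-D3(BJ)/def2-TZVP//B3LYP-D3(BJ)/def2-SVP in the gas phase. The second shows a barrier of 3.5 kcal/mol above the reactant at its lowest located minimum, in electronic energy at B3LYP/6-31G(d)//B3LYP-D3(BJ)/def2-SVP in the gas phase.

The product end of the path remains. Where does the product lie relative to the reactant at each level? The optimisation level yields a reaction energy of -26.1 kcal/mol between the reactant and the product, each at its lowest located minimum, in electronic energy at B3LYP-D3(BJ)/def2-SVP in the gas phase. The first single point has a reaction energy of -25.6 kcal/mol between the reactant and the product, each at its lowest located minimum, in electronic energy at B3LYP-D3(BJ)/def2-TZVP//B3LYP-D3(BJ)/def2-SVP in the gas phase. The second has a reaction energy of -26.6 kcal/mol between the reactant and the product, each at its lowest located minimum, in electronic energy at B3LYP/6-31G(d)//B3LYP-D3(BJ)/def2-SVP in the gas phase.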